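`CC[C:3](C)=[N+:4]=[N-:7].C[C:8]#[C:1]c1cccnc1>>CC[C@@:3]1(C)[N:4]=[N:7][C:1](c2cccnc2)=[C:8]1C`

`CC[C:3](C)=[N+:4]=[N-:7].CC(=O)OC[C:1]#[C:8]C>>CC[C@:3]1(C)[N:4]=[N:7][C:1](COC(C)=O)=[C:8]1C`

Taken from left to right as drawn, each of the two reactions is a 1,3-dipolar cycloaddition of a diazo compound to an alkyne.

The single change between the two reactions is the group on C1: a 3-pyridyl group in the 3-pyridyl member, an acetoxymethyl group in the acetoxymethyl member. On the left-hand side of both stands the same diazo compound, in which C3 carries an ethyl and a methyl group and is joined through N4 to the terminal N7, with a formal positive charge on N4 and a formal negative charge on N7. Its partner is an alkyne with the triple bond C8-C1, a methyl group on C8 and the changed group on C1. The right-hand side of each reaction is one molecule, built on a ring of five atoms: C3, N4, N7, C1 and C8. It has two bonds that the left-hand side lacks, C3-C8 and N7-C1, and no bond between the labelled atoms is gone. C3-N4 drops to a single bond. C8-C1, triple on the left-hand side, is a double bond on the right-hand side. N4 and N7 carry no formal charge in the ring. The changed group sits directly on C1, an alkyne carbon on the left-hand side and a ring carbon between N7 and C8 on the right-hand side. In the 3-pyridyl member a carbon of the pyridine ring is the atom bonded to C1, with the ring nitrogen further off; in the acetoxymethyl member it is the methylene carbon, with the ester oxygen further off.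

A difference of 1.0 kcal/mol or less is too close to call; above that, the lower reaction energy is the more negative or less positive one; only the level changes; the reaction energies stay electronic and in the gas phase; both reaction energies are defined alike: the difference between the separate, relaxed molecules of the two sides, with the left-hand side subtracted; the four numbers rest on the structures optimised at B3LYP-D3(BJ)/def2-SVP.

The reaction energies at B3LYP-D3(BJ)/def2-SVP are -56.1 kcal/mol (the 3-pyridyl member) and -59.8 kcal/mol (the acetoxymethyl member): a difference of 3.7 kcal/mol, and the acetoxymethyl member lies lower.

The 3-pyridyl member's reaction energy at ωB97M-V/def2-TZVP amounts to -60.1 kcal/mol, the acetoxymethyl member's to -63.3 kcal/mol; the acetoxymethyl member's reaction energy is the lower of the two, by 3.2 kcal/mol.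

The difference, the acetoxymethyl member's reaction energy less the 3-pyridyl member's, is what a formal exchange would cost or give: the acetoxymethyl member's reaction forwards together with the 3-pyridyl member's backwards.

The 3-pyridyl member's reaction energy shifts by -4.0 kcal/mol between B3LYP-D3(BJ)/def2-SVP and ωB97M-V/def2-TZVP; the acetoxymethyl member's shifts by -3.5 kcal/mol; that takes the difference from -3.7 kcal/mol to -3.2 kcal/mol: a change of 0.5 kcal/mol.

For this class the count runs over 566 pairs, which draw on 491 reactions: this change of level shifts a reaction energy by 2.5 kcal/mol and the difference within a pair by 0.5 kcal/mol, median sizes; in eight pairs out of ten the difference changes by at most 1.4 kcal/mol; ranking is possible at B3LYP-D3(BJ)/def2-SVP for 448 pairs: at ωB97M-V/def2-TZVP the ranking comes out the same in 405, opposite in 11, too close to call in 32; the pairs counted for the class include this pair.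

In the case of one more pair from this class, estimate the difference at ωB97M-V/def2-TZVP by the one at B3LYP-D3(BJ)/def2-SVP; eight times out of ten the two lie within 1.4 kcal/mol; in 405 of the 448 ranked pairs the lower member stays the same; for a single reaction energy the median shift is 2.5 kcal/mol: at least twice a difference's 0.5 kcal/mol; the 1.4 kcal/mol reflects how the differences scatter, not how accurate either level is.

This pair: a change of 0.5 kcal/mol in the difference, within the 1.4 kcal/mol that covers eight pairs in ten; the ranking is the same both times: the acetoxymethyl member lies lower at B3LYP-D3(BJ)/def2-SVP and at ωB97M-V/def2-TZVP.

How often such an estimate holds was counted on some computed cases of the class; for further cases it may hold less often.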